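`CC(C)C1(C(C)C)C[C:8](=[O+:1][O-:9])C1`

C8-O9 and C8-O1 are the two bonds to watch in `CC(C)C1(C(C)C)C[C:8](=[O+:1][O-:9])C1>>CC(C)C1(C(C)C)C[C:8]2(C1)[O:1][O:9]2`. C8-O9 forms, and C8-O1 drops to a single bond. O1 and O9 are joined to each other on the left and stay joined on the right, and no bond on the drawing breaks. The carbon skeleton is a four-membered ring, and one ring carbon carries two isopropyl groups. The carbon bearing the two oxygens lies across the ring from it. On the left O1 bears a positive formal charge and O9 a negative one; on the right neither charge remains. The product as drawn holds a three-membered ring of one carbon and two oxygens, and that carbon is shared with the four-membered ring.

The step drawn here, read from left to right, is a closure of a carbonyl oxide to a dioxirane.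

The drawing leaves several things open. How high is the saddle point between the two minima? Does that height hold when other methods are applied to the same structures? Does a surrounding continuum change it? And where does the step end, measured from where it began?

Height comes first, and a height needs a convention. What follows is electronic energy at ωB97M-V/def2-TZVP on geometries from B3LYP-D3(BJ)/def2-SVP in the gas phase, with each barrier counted from the reactant at its lowest located minimum, wherever nothing else is named. The closure of O9 onto C8 faces a barrier of 17.1 kcal/mol at ωB97M-V/def2-TZVP//B3LYP-D3(BJ)/def2-SVP in the gas phase, in electronic energy, above the reactant at its lowest located minimum.

Is that one number the whole answer? Three further methods can be laid beside it on the same geometries. One set of structures, the saddle point and the minima on both sides as optimised at B3LYP-D3(BJ)/def2-SVP, gives a barrier in electronic energy above the reactant at its lowest located minimum in the gas phase of 20.0 kcal/mol at B3LYP-D3(BJ)/def2-SVP, 19.9 kcal/mol at M06-2X/def2-TZVP, 19.1 kcal/mol at ωB97X-D/def2-TZVP and 17.1 kcal/mol at ωB97M-V/def2-TZVP.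

How does each compare with the method that produced the geometries? Take them one at a time. With B3LYP-D3(BJ)/def2-SVP as the reference, M06-2X/def2-TZVP//B3LYP-D3(BJ)/def2-SVP moves the barrier, counted from the reactant at its lowest located minimum, by no more than 0.1 kcal/mol, in electronic energy in the gas phase: the two values count as about the same. Next in line, with B3LYP-D3(BJ)/def2-SVP as the reference, ωB97X-D/def2-TZVP//B3LYP-D3(BJ)/def2-SVP moves the barrier, counted from the reactant at its lowest located minimum, by no more than 0.9 kcal/mol, in electronic energy in the gas phase: the two values count as about the same.

The left-hand structure carries two formal charges and the right-hand one none. Does a continuum around them move the barrier? One solvent, with two continuum models, comes first. The barrier, counted from the reactant at its lowest located minimum, moves by 0.2 kcal/mol on the way from the gas phase into a conductor-like polarizable continuum model of acetonitrile, at B3LYP-D3(BJ)/def2-SVP, in electronic energy: the two values count as about the same. Alongside it, the barrier, counted from the reactant at its lowest located minimum, moves by 0.2 kcal/mol on the way from the gas phase into the SMD (solvation model based on density) continuum model of acetonitrile, at B3LYP-D3(BJ)/def2-SVP, in electronic energy: the two values count as about the same. A second solvent gets the same pair of models. The barrier, counted from the reactant at its lowest located minimum, moves by 0.0 kcal/mol on the way from the gas phase into a conductor-like polarizable continuum model of toluene, at B3LYP-D3(BJ)/def2-SVP, in electronic energy: the two values count as about the same. Beside it, the barrier, counted from the reactant at its lowest located minimum, moves by 0.2 kcal/mol on the way from the gas phase into the SMD (solvation model based on density) continuum model of toluene, at B3LYP-D3(BJ)/def2-SVP, in electronic energy: the two values count as about the same.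

Where does the closure lead? The three-membered ring on the right marks the end of the path as drawn, and the remaining question is how the two minima lie relative to each other.

The step has a reaction energy of -21.4 kcal/mol at B3LYP-D3(BJ)/def2-SVP in the gas phase, in electronic energy, between the minima at the two ends of the path.

The closure shows a reaction energy of -25.1 kcal/mol at ωB97M-V/def2-TZVP//B3LYP-D3(BJ)/def2-SVP in the gas phase, in electronic energy, between the minima at the two ends of the path.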